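`C[C:7](C)=[C:8]=O.c1coc([C:1]#[CH:9])c1>>C[C:7]1(C)[C:8](=O)[C:1](c2ccco2)=[CH:9]1`

`C[C:7](C)=[C:8]=O.FC(F)[C:1]#[CH:9]>>C[C:7]1(C)[C:8](=O)[C:1](C(F)F)=[CH:9]1`

As drawn, from left to right, either reaction is a [2+2] cycloaddition of a ketene with an alkyne to a cyclobutenone.

One thing differs between the two drawings: the group on C1. In the 2-furyl member it is a furan ring, joined through the ring carbon next to the ring oxygen; in the difluoromethyl member it is a carbon bearing two fluorines and one hydrogen. That group sits directly on a reacting atom, as C1 is one end of a new bond. The ketene partner is dimethylketene in both members: C7 carries two methyl groups and is double-bonded to C8, and C8 is double-bonded to oxygen. The alkyne is terminal: C1 is triple-bonded to C9, and C9 carries a hydrogen. Two bonds form in each member, C7-C9 and C8-C1, and no bond breaks as drawn. C7-C8 drops to a single bond, and C1-C9 is drawn as a double bond in the product. Each product is a cyclobutenone, with a four-membered carbon ring. In it, C8 is the carbonyl carbon, C7 holds the two methyl groups, C1 bears the changed group, and C9 bears the hydrogen.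

A gap is called only where it is larger than 1.0 kcal/mol; electronic energy and the level B3LYP-D3(BJ)/def2-SVP hold for every barrier here; the energies in both media rest on the geometries optimised in the gas phase; for either member a barrier is the height above the separated molecules.

In the gas phase the barrier is 23.0 kcal/mol for the 2-furyl member and 21.1 kcal/mol for the difluoromethyl member: the two lie 1.9 kcal/mol apart, and the difluoromethyl member has the lower barrier.

In a conductor-like polarizable continuum model of acetonitrile the calculation gives 21.4 kcal/mol for the 2-furyl member and 20.2 kcal/mol for the difluoromethyl member; the gap is 1.2 kcal/mol, and the lower barrier is the difluoromethyl member's.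

With the change of medium the 2-furyl member's barrier moves by -1.6 kcal/mol and the difluoromethyl member's by -0.9 kcal/mol; taken as the difluoromethyl member's barrier less the 2-furyl member's, the gap is -1.9 kcal/mol in the gas phase and -1.2 kcal/mol in the conductor-like model of acetonitrile, a move of 0.7 kcal/mol.

With 60 pairs of 53 reactions of this class counted, by size, the median move is 1.7 kcal/mol for a barrier and 0.6 kcal/mol for a gap, and eight gaps of ten move by 1.4 kcal/mol or less; counted over the 50 pairs whose gap is called in the gas phase: the same order in the conductor-like model of acetonitrile in 45, the other order in none, too close to call in 5; this pair is among those counted.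

When a further pair of the class is taken up, take the gap in the gas phase as the estimate of the gap in the conductor-like model of acetonitrile, usually to within 1.4 kcal/mol; against a gap's 0.6 kcal/mol, a barrier's own median move is 1.7 kcal/mol: twice as much or more; what is counted is how the change of medium carries through a pair, not the error of the continuum model.

The gap of this pair moves by 0.7 kcal/mol, which lies within the 1.4 kcal/mol of eight in ten; the pair's order holds: the difluoromethyl member has the lower barrier in the gas phase and in the conductor-like model of acetonitrile.

How often such an estimate holds was counted on some computed cases of the class; for further cases it may hold less often.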